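Notes on this one, for later. The forecaster could see the structures, the bonds that change, the level and the medium. It could see no number of the calculation: no energy, no length, no orbital.

The reaction as drawn: `C/[N:9]=[N+:7](\C)[N-:3]C.C[C:2]#[C:5]C(F)(F)F>>C[N:9]1[N:7](C)[N:3](C)[C:5](C(F)(F)F)=[C:2]1C`

The step drawn here, read from left to right, is a 1,3-dipolar cycloaddition of an azimine to an alkyne.

Partner A is `C/[N:9]=[N+:7](\C)[N-:3]C`, which bears N3, N7 and N9, and partner B is `C[C:2]#[C:5]C(F)(F)F`, which bears C2 and C5.

Reading the drawing first. In partner A, N3, N7 and N9 make a chain with N7 at the centre, and each of the three nitrogens carries one methyl group. N7 has a formal plus charge, N3 has a formal minus charge, and N9 is joined to N7 by a double bond. In partner B, C2 carries a methyl group, C5 carries a trifluoromethyl group, and C2-C5 is the triple bond. Two bonds form, N9-C2 and N3-C5, and the ring that closes has five atoms: N9, N7, N3, C5 and C2. N9-N7 drops to a single bond. C2-C5 is drawn as a double bond in the product, and all three nitrogens are drawn there without formal charge.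

Now the forecaster's reasoning, from the structures alone. The forecaster reasoned that the three methyl groups on nitrogen would push electron density into the nitrogen framework and raise its donor character. It thought the filled orbital of partner A would then feed into the empty orbital of partner B. The forecaster reasoned that the trifluoromethyl group should pull density out of the triple bond. The forecaster concluded that the barrier should sit below that of a plain alkyne. The forecaster argued that the step should run strongly downhill, since two weak pi bonds and the charge separation of partner A would be traded for two strong nitrogen-carbon sigma bonds. It inferred that the transition state should sit early with both forming bonds still long. The forecaster pictured N3 as the nucleophilic end aimed at the carbon that bears the trifluoromethyl group, a polarity that is probably mistaken, since N3 and N9 are alike by resonance and a nucleophile would normally attack C2. The forecaster reasoned that charge building up in partner B would be better placed on the carbon next to that group. It judged that N9-C2 should be the shorter forming bond and N3-C5 the longer one.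

Now the optimised transition state, starting with the two new bonds. The structure has an N9-C2 distance of 2.17 Å at the transition state, and the forecast of 2.20 Å for N9-C2 came out 0.03 Å too long, which counts as a hit. At the other end of the three-nitrogen chain the structure shows an N3-C5 distance of 2.19 Å. The forecast of 2.32 Å for N3-C5 came out 0.13 Å too long, which counts as a hit. Side by side, N9-C2 at the transition state, 2.17 Å, and N3-C5, 2.19 Å, are about the same. The closed ring has an N9-C2 distance of 1.41 Å at the product end of the path and an N3-C5 distance of 1.43 Å.

Next, how far the bonding has come. The charges are IAO charges and the bond orders are of Wiberg's kind, in the IAO basis, at B3LYP-D3(BJ)/def2-SVP. The two new bonds show N9-C2 with a bond order of 0.32 at the transition state and N3-C5 with a bond order of 0.29. The bonds already present in the partners show N9-N7 with a bond order of 1.30, N7-N3 with a bond order of 1.35 and C2-C5 with a bond order of 2.40. N9-C2 stands at 29% of its change in bond order, and N3-C5 stands at 28% of its change in bond order. The two forming bonds have made 28% of their change in bond order on average. The blind forecast that the transition state would be early holds: this is an early transition state. At the transition state, N9-C2 and N3-C5 are about equally far along, with a synchronicity of 0.99 at the transition state. The path has a single stage.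

Looking at charge, partner A has given up 0.13 e of charge at the transition state, and partner B has taken up 0.13 e of charge at the transition state. Then the frontier orbitals. Partner A carries the HOMO of partner A at -5.3 eV at B3LYP-D3(BJ)/def2-SVP and the LUMO of partner A at -0.7 eV at B3LYP-D3(BJ)/def2-SVP. Partner B carries the HOMO of partner B at -8.2 eV at B3LYP-D3(BJ)/def2-SVP and the LUMO of partner B at 0.1 eV at B3LYP-D3(BJ)/def2-SVP. The gap from the HOMO of partner A to the LUMO of partner B at B3LYP-D3(BJ)/def2-SVP, 5.4 eV, is smaller than the gap from the HOMO of partner B to the LUMO of partner A at B3LYP-D3(BJ)/def2-SVP, 7.5 eV.

Now the cost. For the energies: the level is ωB97M-V/def2-TZVP//B3LYP-D3(BJ)/def2-SVP in the gas phase and the energies are given in electronic energy, unless something else is named; a barrier is counted from the separated molecules. Bending the partners into their transition-state shapes comes first in the bookkeeping: the electronic distortion energy of partner A at B3LYP-D3(BJ)/def2-SVP in the gas phase, 21.4 kcal/mol, is larger than that of partner B, 13.4 kcal/mol. Against that stands an electronic interaction energy of -17.7 kcal/mol between the two distorted partners at the transition state at B3LYP-D3(BJ)/def2-SVP in the gas phase. The 21.4 kcal/mol of electronic energy to distort partner A, the 13.4 kcal/mol of electronic energy to distort partner B and the electronic interaction energy of -17.7 kcal/mol between them add up to the barrier of 17.1 kcal/mol in electronic energy above the separated molecules at B3LYP-D3(BJ)/def2-SVP in the gas phase. For the whole step the calculation gives a -56.7 kcal/mol reaction energy in electronic energy between the separate, relaxed molecules of the two sides at ωB97M-V/def2-TZVP//B3LYP-D3(BJ)/def2-SVP in the gas phase. The climb itself comes out as a 22.0 kcal/mol barrier in electronic energy above the separated molecules at ωB97M-V/def2-TZVP//B3LYP-D3(BJ)/def2-SVP in the gas phase. The blind forecast of 12.0 kcal/mol for the barrier in electronic energy above the separated molecules at ωB97M-V/def2-TZVP//B3LYP-D3(BJ)/def2-SVP in the gas phase came out 10.0 kcal/mol too low.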